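A pyrrole ring and a naphthalene make up `[c:8]1(-[c:4]2[c:9]([Br:6])[nH]c([c:2]2[Br:7])C(OCC)=O)[cH:5]ccc2ccc[cH:3][c:1]12`, molecule A, and the single bond C4-C8 joins a pyrrole carbon to a naphthalene carbon beside the ring fusion. The pyrrole nitrogen of this structure carries hydrogen, an ethyl ester sits on the carbon between that nitrogen and C2, and C9 lies between the nitrogen and C4. A pyrrole ring with bromine on every carbon and a quinoline make up `[cH:16]1cc2c(cccn2)[c:12](Br)[c:15]1-[n:11]1[c:13](Br)c(Br)c(Br)[c:17]1[Br:14]`, molecule B, and the single bond N11-C15 joins the pyrrole nitrogen to the benzene ring of the quinoline. A neural network potential named OrbMol v2 produced both geometries and energies. Alike in the drawings are the pyrrole on one side of the axis and the fused bicyclic aromatic system on the other. The step, each time, is a biaryl-type turn through the plane. The axis itself differs, with carbon joined to carbon in molecule A and nitrogen joined to carbon in molecule B. Of the four atoms beside the axis of molecule A, C2 bears a bromine, C9 bears a bromine, C5 bears a hydrogen and C1 belongs to a fused ring. Next to the axis of molecule B, C12 bears a bromine, C16 bears a hydrogen, C17 bears a bromine and C13 bears a bromine. These molecules differ in more than the groups beside the axis. Away from the axis, molecule A carries the ester and a nitrogen bearing hydrogen, whereas molecule B carries bromine on its remaining pyrrole carbons and a ring nitrogen in the half of the quinoline remote from C15. At the transition state C9 of molecule A faces C5 and C2 faces C1. In the flat form of molecule B C17 lines up with C16, and C13 with C12. The angle between the two ring planes of molecule A moves from about 70° through 12° at the transition state to about 70°. The torsion C9-C4-C8-C1 of molecule A is 165° in the transition structure. Where C9 of molecule A passes C5, the nearest approach is Br6···H5 at 2.41 Å. At the saddle point, where C2 of molecule A meets C1, Br7···H3 is down to 2.40 Å. C4-C8 of molecule A reads 1.50 Å at the transition state, against 1.48 Å in the first minimum and 1.48 Å in the second minimum. The angle C9-C4-C8 of molecule A reads 122° in the transition structure, against 127° in the first minimum and 127° in the second minimum. The twist of one ring against the other of molecule B moves from about 90° through 16° in the transition structure to about 90°. The potential aims to copy ωB97M-V/def2-TZVPD. Where C17 of molecule B passes C16, Br14···H16 closes to 2.45 Å in the transition structure. Barriers count from the first minimum, in gas-phase electronic energy. The turn crosses a saddle point 28.7 kcal/mol above the start for molecule A, and the same motion meets a 45.2 kcal/mol barrier for molecule B. A single starting conformer stands behind each barrier. End minus start of molecule A is 0.0 kcal/mol, too little to call one the lower. One way over the top was found in each molecule, and others may exist. The end minus the start of molecule B comes to 0.0 kcal/mol, and the two count as level. From molecule A to molecule B the barrier goes up by 16.5 kcal/mol.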